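Groups on and next to the reacting atoms, as drawn: `C=[C:2]([C:8](=[NH2+])O[CH2-:5])[CH3:3]>>C=[C:2]=[C:8](N)O[CH2:5][CH3:3]`. Sorted by what happens to the bonds, this step stands with steps that start from one molecule, from a public data set, recomputed alike, in which likewise a carbon-carbon bond forms, a carbon-carbon bond breaks, a carbon-carbon single bond becomes a double bond and a carbon-nitrogen double bond becomes a single bond. Membership goes by the changing bonds and by which of them share an atom, not by what else the molecule bears; the largest member has 9 non-hydrogen atoms.

Note to self, start at C2. It carries a terminal methylene through a double bond, and through single bonds it carries the methyl carbon C3 and the carbon C8. C8 is the carbon of a carbon-nitrogen double bond, with two hydrogens on the nitrogen and the positive formal charge there. Its third neighbour is an oxygen, and that oxygen links C8 to C5. C5 is a methylene carbon with two hydrogens, and it bears the negative formal charge, which leaves the molecule neutral overall. Along the chain, three atoms lie between C3 and C5: C2, C8 and the oxygen.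

The methyl group moves across that chain, from C2 to C5: C3-C2 breaks and C5-C3 forms as a new bond. In the same step, C8-C2 rises to a double bond and the carbon-nitrogen bond on C8 drops to a single bond. New in `C=[C:2]=[C:8](N)O[CH2:5][CH3:3]` are an ethyl group on the oxygen, built from C5 and C3, an amino group on C8, and an allene centre at C2, with both formal charges gone.

On geometries from B3LYP-D3(BJ)/def2-SVP throughout: electronic energies in the gas phase, with barriers from the minimum at the reactant end of the path. This step's barrier reads 38.8 kcal/mol at M06-2X/def2-TZVP and 36.5 kcal/mol at ωB97M-V/def2-TZVP, a move by -2.3 kcal/mol. Its class, 38 steps computed alike, has a median of -1.1 kcal/mol for that change, with eight of ten from -2.1 kcal/mol to -0.3 kcal/mol: this step lies under the lower end of that span. For a next step computed alike expect the barrier at ωB97M-V/def2-TZVP within 1.0 kcal/mol of its barrier at M06-2X/def2-TZVP plus the class's median: it held in eight of ten or more of these steps. If nothing is added, this step's barrier at M06-2X/def2-TZVP is 2.3 kcal/mol off the one at ωB97M-V/def2-TZVP; the sum with the median, 37.7 kcal/mol, is 1.2 kcal/mol off, outside the allowance. This step is itself among the 38 steps counted.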